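`Fc1c(F)c(F)c(C[C:2]#[CH:4])c(F)c1F.C[S:7][OH:1]`

You have to make C4-H1 and C2-S7 and break O1-H1, and all three belong to this reaction: `Fc1c(F)c(F)c(C[C:2]#[CH:4])c(F)c1F.C[S:7][OH:1]>>C[S@@:7]([C:2](Cc1c(F)c(F)c(F)c(F)c1F)=[CH2:4])=[O:1]`. Take the left side first. C4 is the terminal carbon of the triple bond and carries its own hydrogen, C2 is the inner carbon of that triple bond, and C2 is joined through a methylene group to a benzene ring with five fluorine atoms. In the second reactant, S7 carries a methyl group and O1, and O1 carries H1. Now take the right side. The former H1 is bonded to C4, C2 is bonded to S7, and C4-C2 is drawn as a double bond. O1 is drawn with a double bond to S7, and S7 keeps its methyl group. The ring, the methylene group and the methyl group are drawn alike on both sides. As drawn, from left to right, this step is a syn addition of a sulfenic acid to an alkyne over five centres, giving the vinyl sulfoxide.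

Keep your eye on S7, O1, H1, C4 and C2 from here on. Two conventions come in now, and you need them for every number that comes next. Read every energy as electronic energy at B3LYP-D3(BJ)/def2-SVP in the gas phase unless the sentence names something else, and every barrier as measured from the complex of the two partners. Bond orders are Wiberg bond orders in the IAO basis.

Now you walk along the path from the reactant end, with C4-H1, C2-S7 and O1-H1 in view. In the calculation, at 25% of the stretch of the path in which the bonds change the electronic energy at B3LYP-D3(BJ)/def2-SVP in the gas phase is 10.9 kcal/mol above the complex of the two partners, with C4-H1 at 1.77 Å (bond order 0.12), C2-S7 at 2.61 Å (0.14), O1-H1 at 1.00 Å (0.75). How high is the top of the path? The climb comes out as a barrier of 15.8 kcal/mol in electronic energy above the complex of the two partners at B3LYP-D3(BJ)/def2-SVP in the gas phase. Beside it stands a barrier of 18.6 kcal/mol in electronic energy above the complex of the two partners at ωB97M-V/def2-TZVP//B3LYP-D3(BJ)/def2-SVP in the gas phase. Where does the transition state lie? 52% of the stretch of the path in which the bonds change lies before the transition state. Judged by how far the bond changes have come, the transition state is early. The path runs in one stage.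

Now turn to H1, the atom shared by two of your bonds. Do its bonds change together or one after the other? Along the path O1-H1 and C4-H1 change together. And at the transition state? At the transition state, O1-H1 and C4-H1 are about equally far along. At which point of the stretch is each of the three bonds half changed? C4-H1 is half changed at 56% of the stretch of the path in which the bonds change, C2-S7 is half changed at 54% of that stretch, and O1-H1 is half changed at 55% of that stretch.

Now cross the transition state and look again at H1 and S7. At 99% of the stretch of the path in which the bonds change the electronic energy at B3LYP-D3(BJ)/def2-SVP in the gas phase is 11.9 kcal/mol below the complex of the two partners, with C4-H1 at 1.10 Å (bond order 0.89), C2-S7 at 1.99 Å (0.77), O1-H1 at 1.97 Å (0.05). From the point at 99% of that stretch the energy has 5.4 kcal/mol yet to fall to the minimum at the product end of the path. For the step as drawn, the calculation gives a -17.3 kcal/mol reaction energy in electronic energy between the minima at the two ends of the path at B3LYP-D3(BJ)/def2-SVP in the gas phase. A basis as small as def2-SVP describes oxidised sulfur poorly. This step's reaction energy is better taken from ωB97M-V/def2-TZVP, which on the same geometries gives -24.8 kcal/mol.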